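`Fc1c(F)c(F)c(/[CH:3]=[S+:1]/[O-:7])c(F)c1F.CS[CH:6]=[CH2:8]`

As drawn, both reactions start from a carbon C3 double-bonded to S1, with O7 on S1 and an aryl group on C3: `Fc1c(F)c(F)c(/[CH:3]=[S+:1]/[O-:7])c(F)c1F` in the pentafluorophenyl member and `Fc1ccc(/[CH:3]=[S+:1]/[O-:7])cc1` in the 4-fluorophenyl member. The partner in both is `CS[CH:6]=[CH2:8]`, which carries a methylthio group on C6 and ends in the methylene carbon C8. The step for the first member is `Fc1c(F)c(F)c(/[CH:3]=[S+:1]/[O-:7])c(F)c1F.CS[CH:6]=[CH2:8]>>CS[C@H:6]1[O:7][S:1][C@H:3](c2c(F)c(F)c(F)c(F)c2F)[CH2:8]1`. Two bonds form, C3-C8 and O7-C6, and the product `CS[C@@H:6]1[CH2:8][C@@H:3](c2c(F)c(F)c(F)c(F)c2F)[S:1][O:7]1` is a ring of five atoms. The two reactions differ only in the group on C3, one end of the new bond C3-C8.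

The forecaster pictured C3, S1 and O7 as a dipole, and it reasoned that the alkene would attack C3. The forecaster argued that the barrier should depend mainly on how positive C3 is and how low the empty orbital of the dipole lies. It judged the 4-fluorophenyl group only mildly withdrawing. It thought the pentafluorophenyl group strongly withdrawing through its five fluorines, and it expected a markedly more electrophilic C3. The forecaster reasoned that the two ortho fluorines would twist the ring away from the dipole, and that this should weaken the conjugation of the starting molecule. The forecaster concluded that the pentafluorophenyl member should have the lower barrier, and it guessed the size of the gap between the two.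

The level is ωB97M-V/def2-TZVP//B3LYP-D3(BJ)/def2-SVP in the gas phase and the energies are given in electronic energy, unless something else is named; a barrier is counted from the separated molecules. The blind forecast that the pentafluorophenyl member would have the lower barrier does not hold: the barrier in electronic energy above the separated molecules at ωB97M-V/def2-TZVP//B3LYP-D3(BJ)/def2-SVP in the gas phase for the 4-fluorophenyl member, 11.8 kcal/mol, is lower than that for the pentafluorophenyl member, 12.9 kcal/mol. On the size of the difference, the blind forecast of 3.0 kcal/mol for the gap by which the pentafluorophenyl member would lie below the other, both barriers taken in electronic energy above the separated molecules at ωB97M-V/def2-TZVP//B3LYP-D3(BJ)/def2-SVP in the gas phase, came out 4.1 kcal/mol too large. From one member to the other, the barrier in electronic energy above the separated molecules at ωB97M-V/def2-TZVP//B3LYP-D3(BJ)/def2-SVP in the gas phase of the 4-fluorophenyl member lies 1.1 kcal/mol below that of the pentafluorophenyl member.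

The transition states are the place to look next. By bond order is meant the Wiberg bond order in the IAO basis, at B3LYP-D3(BJ)/def2-SVP. Both are exo, with the reacting atoms in a ring of five atoms. The inquiry starts at C3, the carbon that carries the varied group. The pentafluorophenyl member shows 2.05 Å for C3-C8 and 2.44 Å for O7-C6 at the transition state of the pentafluorophenyl member, and the 4-fluorophenyl member shows 2.05 Å for C3-C8 and 2.40 Å for O7-C6 at the transition state of the 4-fluorophenyl member. The two members are about the same in the C3-C8 distance, the share of its change in bond order that C3-C8 has made and the share of its change in bond order that O7-C6 has made, all at the transition state.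

The next bond to ask about is O7-C6, and O7 stands two bonds from C3 in the drawn reactant. O7-C6 at the transition state of the pentafluorophenyl member, 2.44 Å, is longer than that bond at the transition state of the 4-fluorophenyl member, 2.40 Å. Within each member, C3-C8 is further along than O7-C6 at the transition state of the pentafluorophenyl member, and at the transition state of the 4-fluorophenyl member, C3-C8 is further along than O7-C6. Along the path, the transition state is early in both members. At the end of the step, the reaction energy in electronic energy between the separate, relaxed molecules of the two sides at ωB97M-V/def2-TZVP//B3LYP-D3(BJ)/def2-SVP in the gas phase for the pentafluorophenyl member, -37.5 kcal/mol, and that for the 4-fluorophenyl member, -37.5 kcal/mol, are about the same. Finally, the barrier in electronic energy above the separated molecules at B3LYP-D3(BJ)/def2-SVP in the gas phase for the pentafluorophenyl member, 2.4 kcal/mol, and that for the 4-fluorophenyl member, 1.8 kcal/mol, are about the same.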